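`COc1c(O[C@@H]2CCCC[C:1]2=[O:6])ccc2c(C)cc(=O)oc12.[RuH2:4]<-1<-2(<-[P](C(C)C)(CC[NH:5]1CC[P]2(C(C)C)C(C)C)C(C)C)<-[C-]#[O+]`

I begin with what stays the same on both sides. The aryloxy group stays on the ring carbon beside C1. The ligands on Ru4 stay too, and the second hydride with them.

Here is the step: `COc1c(O[C@@H]2CCCC[C:1]2=[O:6])ccc2c(C)cc(=O)oc12.[RuH2:4]<-1<-2(<-[P](C(C)C)(CC[NH:5]1CC[P]2(C(C)C)C(C)C)C(C)C)<-[C-]#[O+]>>COc1c(O[C@@H]2CCCC[C@@H:1]2[O-:6])ccc2c(C)cc(=O)oc12.[RuH+:4]<-1<-2(<-[P](C(C)C)(CC[NH:5]1CC[P]2(C(C)C)C(C)C)C(C)C)<-[C-]#[O+]`

The step is the shift of a hydride from a pincer complex of ruthenium to a carbonyl group, as far as the ion pair. By the drawing, C1-H4 forms, and Ru4-H4 breaks. Both energies and geometries were produced by a neural network potential, OrbMol v2. In the drawing an arrow marks a bond for which the ligand gives both electrons. What sits on the metal? At the start Ru4 holds carbon monoxide and an amine pincer with two diisopropylphosphino arms. At the start the two drawn molecules form one complex.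

The forecaster saw the drawing, the kind of step, the method and a note on the starting form, and no number. The forecaster took H4 to lie opposite the other hydride, and it reasoned that this strong donor left the Ru4-H4 bond long and hydridic from the start. It judged that carbon monoxide tempered the electron richness of the metal and helped stabilise the cationic fragment left behind, but the second claim is probably mistaken, as this pi acceptor favours the neutral dihydride over the cation. It took H5 on N5 to be the key, expecting a hydrogen bond to O6 to polarise the carbonyl and support the growing alkoxide. It reasoned that without this help the separation of charge in the gas phase would cost dearly. It expected the aryloxy group beside C1 to activate the ketone somewhat, while that branched neighbour and the isopropyl groups added steric strain, and it settled on a modest barrier. It judged the end uphill, with a metal-hydride bond and a carbonyl pi bond traded for a bond from carbon to hydrogen and separated charges, and with tight ion pairing limiting the penalty. It reasoned that the saddle point leaned toward the end in energy, while the labile hydride kept it fairly central.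

Now the calculation. No bond lengths are given for the start and the end, as too few were checked. The moving hydrogen first. C1-H4 stands at 1.63 Å in the transition structure. The guess for C1-H4 in the transition structure, 1.55 Å, lay 0.08 Å too short. Ru4-H4 is 1.80 Å at the transition state. On Ru4-H4 in the transition state the forecaster said 1.88 Å, which is 0.08 Å too long. The angle Ru4-H4-C1 is 142° in the transition structure. I turn to the carbonyl and the amine. O6-C1 is 1.25 Å at the transition state. At the saddle point N5-H5 reads 1.03 Å. At the saddle point O6···H5 is 1.98 Å. The angle N5-H5-O6 is 143° at the saddle. Ru4-N5 is 2.19 Å at the saddle.

Now the energies. OrbMol v2 aims to copy ωB97M-V/def2-TZVPD; a small network taught at that level on similar steps corrected the electronic energies. Zero-point energy is missing from the electronic energies, while a hydrogen moves in this step. Gas-phase electronic energy is meant, measured from the first minimum. I read a barrier of 8.3 kcal/mol. The start is one located arrangement of the partners, in one conformer, which need not be the lowest. For the barrier the forecast came to 11.0 kcal/mol, 2.7 kcal/mol too high. Counted from the start, the final form is 4.9 kcal/mol higher. The guess for the end minus the start, 5.0 kcal/mol, ended up 0.1 kcal/mol too high. The step also carries an activation barrier of 3.4 kcal/mol for the way back.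

I finish with the last form. The step ends at an ion pair, in which O6 is held by H5 on N5. The drawing omits it, but at the end H4 is still held by Ru4 as well. The other steps of the cycle were not calculated.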